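Let us put the reaction on the board: `CC(C)C[N@H+:11](Cc1ccc(C(=O)Nc2cc(-c3ccccc3)ccc2O)cc1)[C@:8](Oc1ccccc1)(OC(C)(C)C)[O-:6].c1[nH:3][c:1](ccc1)=[O:7]>>c1(C(=O)Nc2c(O)ccc(-c3ccccc3)c2)ccc(C[N:11](CC(C)C)[C@@:8](Oc2ccccc2)([OH:6])OC(C)(C)C)cc1.[n:3]1cccc[c:1]1[OH:7]`. The forecaster pictured the pyridone as a shuttle with two functions, with N3 giving up H3 to O6 and O7 taking H11 from N11. It reasoned that an ammonium and an alkoxide on one carbon should be very high in energy in the gas phase. The forecaster expected the partners to lie close together in the reactant, so little reorganisation should be needed. Zero-point and thermal corrections should reduce the cost of moving light atoms, and the barrier should reflect all of this. The two transfers were expected to be concerted but asynchronous. The forecaster judged O6 to be by far the strongest base present and the N3-H3 bond to be fairly acidic, so H3 should run ahead. The forecaster reasoned that this should leave O7 strongly basic, and that O7 would then pull H11 from N11. At the highest point H3 should be largely on O6, while H11 should be closer to N11 though well advanced toward O7.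

Let us read the drawing ourselves before we turn to the numbers. On the left, N11 bears H11 and a positive charge, and O6 bears a negative charge. Both N11 and O6 are bonded to C8, which also carries the phenoxy and tert-butoxy oxygens. In the pyridone, H3 is on N3 and O7 is doubly bonded to C1. On the right, the former H3 is on O6 and the former H11 is on O7. Two bonds form, O6-H3 and H11-O7, and two break, N11-H11 and N3-H3.

In kind, the step is a proton relay via 2-pyridone that turns a zwitterionic tetrahedral adduct into the neutral one. Behind both geometries and energies stands OrbMol v2 (a neural network potential). Counting starts at the starting minimum, with gas-phase free energy (1 atm, 298 K, low modes after Grimme); at the reactant end the molecules form one complex. How high is the step? We have a 4.7 kcal/mol barrier. The blind forecast of 3.0 kcal/mol for the barrier turned out 1.7 kcal/mol too low. Next comes a reaction energy of 2.3 kcal/mol, between the minima at either end, the products lying together as one complex. Just one starting conformer and arrangement of the partners was followed.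

Now we take the two hydrogens in turn, H3 to begin with. In the reactant we read an N3-H3 distance of 1.04 Å at the start of the path. The saddle point has N3-H3 at 1.56 Å at the saddle and an O6-H3 distance of 1.05 Å in the transition state. The forecast of 1.10 Å for O6-H3 proved 0.05 Å too long. In the product we find O6-H3 at 0.99 Å at the product end.

Before we come to H11, we want a second measure of these bonds. GFN2-xTB supplied the bond orders, of Wiberg's kind. For H3 the transition state carries a bond order of 0.18 for N3-H3 in the transition structure and a bond order of 0.68 for O6-H3. For H11 the same structure carries a bond order of 0.55 for N11-H11 and a bond order of 0.33 for H11-O7. What of the two bonds between heavy atoms? There we see a bond order of 1.07 for C8-O6 and a bond order of 1.31 for O7-C1.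

That leaves the lengths around H11. The two outer pictures give an N11-H11 length of 1.04 Å at the reactant end and an H11-O7 distance of 0.99 Å at the end of the path. Between them, the computed saddle point has N11-H11 measuring 1.19 Å at the saddle and an H11-O7 distance of 1.33 Å in the transition structure. The forecast of 1.40 Å for H11-O7 lay 0.07 Å too long. The potential was built to copy ωB97M-V/def2-TZVPD. The energy of the saddle point was lowered by three tenths of a kcal/mol, to agree with DFT on related steps.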